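The bonds to be made and broken in `CC(=O)OC[CH2:8][C:9](=[O:1])[N-:5][N+:2](C)(C)C>>CC(=O)OC[CH2:8][N:5]=[C:9]=[O:1].C[N:2](C)C` are three: C8-N5 forms, while C8-C9 and N5-N2 break.

The step drawn here, read from left to right, is a Curtius-type rearrangement of an N-acyl aminimide, the carbon group passing from the acyl carbon to nitrogen as the tertiary amine leaves.

What does the starting molecule carry at these atoms? In `CC(=O)OC[CH2:8][C:9](=[O:1])[N-:5][N+:2](C)(C)C`, C9 is a carbonyl carbon with a double bond to O1, and its other two neighbours are the methylene C8 and N5. N5 bears a formal negative charge and has two neighbours, C9 and N2. N2 bears a formal positive charge and three methyl groups. The two charges stand on adjacent atoms, so the molecule is neutral overall.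

What else does C8 carry? It has two hydrogens and a second methylene, whose oxygen belongs to an acetate ester group. This whole chain, attached through C8, is the carbon group of the rearrangement.

What comes out of the step? There are two molecules. The isocyanate `CC(=O)OC[CH2:8][N:5]=[C:9]=[O:1]` holds the new C8-N5 bond, and C9-N5 rises to a double bond. N5 has lost its negative charge and now bears C8 and C9, while C9 bears only N5 and O1, with a double bond to each. N2 ends uncharged in the tertiary amine `CN(C)C`.

B3LYP-D3(BJ)/def2-SVP for energies, geometries and harmonic frequencies alike, an ideal gas at 298.15 K and 1 atm; in this class one molecule passes through the saddle point, and barriers count from the reactant at its lowest located minimum.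

From electronic to Gibbs free energy a barrier adds three changes: zero-point energy, thermal enthalpy, and entropy times minus the temperature.

A correction of -6.1 kcal/mol leads from this step's barrier of 35.8 kcal/mol in electronic energy to 29.7 kcal/mol in free energy.

Four in five corrections among 33 counted steps of this class fall between -6.1 kcal/mol and -5.3 kcal/mol; the median is -5.8 kcal/mol; the step told here lies at the lower end of that range.

A margin of 0.5 kcal/mol around the electronic barrier less 5.8 kcal/mol took in at least four in five of these steps: keep it for a further step.

What the median correction gives here, 30.0 kcal/mol, misses the computed 29.7 kcal/mol by 0.3 kcal/mol: inside the margin.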